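`Fc1ccc([C:2]#[N+:5][O-:1])cc1.COC[C:8]#[CH:3]>>COC[c:8]1[c:2](-c2ccc(F)cc2)[n:5][o:1][cH:3]1`

`C[C:2]#[N+:5][O-:1].COC[C:8]#[CH:3]>>COC[c:8]1[c:2](C)[n:5][o:1][cH:3]1`

The two reactions drawn here belong to one class: read from left to right, each is a 1,3-dipolar cycloaddition of a nitrile oxide to an alkyne.

One group separates the two drawings: the substituent on C2 of the nitrile oxide is a 4-fluorophenyl ring in the 4-fluorophenyl member and a methyl group in the methyl member. All else in the two reactions is the same. C2 is the carbon of the dipole, joined by a triple bond to N5, which carries a formal positive charge and is bonded in turn to O1, which carries a formal negative charge. The partner in both reactions is one terminal alkyne, whose triple bond links C3, bearing a hydrogen, to C8, bearing a methoxymethyl group. Two bonds form: C2-C8 joins the carbon of the dipole to the substituted alkyne carbon, and O1-C3 joins the oxygen of the dipole to the terminal alkyne carbon. No bond breaks as drawn. The varied group is attached directly to C2, a reacting atom that gains a bond; in the 4-fluorophenyl member the fluorine stands further off, on the ring carbon opposite the one attached to C2. Each product is an isoxazole, a five-membered ring running O1, N5, C2, C8, C3, with the varied group on C2, the methoxymethyl group on C8 and the hydrogen on C3. The drawn products carry no formal charges.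

Both levels are asked on one set of geometries, optimised at B3LYP-D3(BJ)/def2-SVP; every barrier below is an electronic energy in the gas phase; a gap is called only where it is larger than 1.0 kcal/mol; a barrier means, for both members, the height above the separated molecules.

The 4-fluorophenyl member comes to a barrier of 18.2 kcal/mol at B3LYP/def2-SVP, the methyl member to one of 15.2 kcal/mol; the gap is 3.0 kcal/mol, and the lower barrier is the methyl member's.

At B3LYP-D3(BJ)/def2-SVP the calculation gives 9.7 kcal/mol for the 4-fluorophenyl member and 9.0 kcal/mol for the methyl member; the gap, 0.7 kcal/mol, is too close to call.

The barriers move by -8.5 kcal/mol for the 4-fluorophenyl member and by -6.2 kcal/mol for the methyl member between B3LYP/def2-SVP and B3LYP-D3(BJ)/def2-SVP; the gap, the methyl member's barrier less the 4-fluorophenyl member's, goes from -3.0 kcal/mol to -0.7 kcal/mol: a move of 2.3 kcal/mol.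

For the 101 pairs counted in this class, which 82 reactions make up, barriers move by 6.1 kcal/mol in the median, gaps by 0.5 kcal/mol, each taken without its sign; in eight of ten pairs the gap moves by 1.0 kcal/mol at most; among the 51 pairs with a called gap at B3LYP/def2-SVP the order is the same at B3LYP-D3(BJ)/def2-SVP for 40, the other way round for none and too close to call for 11; the count holds this pair too.

With a further pair of the class in view, take the gap at B3LYP/def2-SVP as the estimate of the gap at B3LYP-D3(BJ)/def2-SVP, usually to within 1.0 kcal/mol; a barrier by itself moves by 6.1 kcal/mol in the median, at least twice as far as a gap (0.5 kcal/mol); the 1.0 kcal/mol comes from the spread of the gaps' moves and holds nothing of the error of either level.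

This pair's gap moves by 2.3 kcal/mol, beyond the 1.0 kcal/mol that eight of ten keep; and the order that is called at B3LYP/def2-SVP cannot be called at B3LYP-D3(BJ)/def2-SVP.

How often such an estimate holds was counted on some computed cases of the class; for further cases it may hold less often.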